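The same two molecules, `[CH2:5]=[S+:6][O-:1]` and `c1ccc(C[C:4]#[CH:3])nc1`, stand at the start of both paths. What has to be known at the outset is which atoms can meet. The triple bond has two carbons: C4 carries the methylene link to the pyridine ring, and C3 carries a hydrogen. The other partner has two reactive ends, the methylene carbon C5 and the oxygen O1, with S6 between them. Each end must find one carbon of the triple bond, and a ring of five atoms closes. The fork lies in the pairing.

On the substituted carbon at oxygen path, drawn as `[CH2:5]=[S+:6][O-:1].c1ccc(C[C:4]#[CH:3])nc1>>c1ccc(C[C:4]2=[CH:3][CH2:5][S:6][O:1]2)nc1`, C5-C3 forms and O1-C4 forms. On the substituted carbon at carbon path, drawn as `[CH2:5]=[S+:6][O-:1].c1ccc(C[C:4]#[CH:3])nc1>>c1ccc(C[C:4]2=[CH:3][O:1][S:6][CH2:5]2)nc1`, C5-C4 forms and O1-C3 forms. On both, C5-S6 drops to a single bond and C3-C4 drops from a triple to a double bond.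

Three things are open. How far have the new bonds come at each transition state? Do the two bonds of a path move evenly? How high is each barrier?

Any statement on how far a bond has come needs a measure, and here the bond orders are of Wiberg's kind, in the IAO basis, at B3LYP-D3(BJ)/def2-SVP. Take the substituted carbon at oxygen path, where the reacting atoms form a ring of five atoms at the transition state. In the calculation, C5-C3 stands at 39% of its change in bond order at the transition state of the substituted carbon at oxygen path, and O1-C4 stands at 19% of its change in bond order. The same question goes to the substituted carbon at carbon path, whose transition state also holds a ring of five reacting atoms. There, C5-C4 stands at 37% of its change in bond order at the transition state of the substituted carbon at carbon path, and O1-C3 stands at 27% of its change in bond order.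

Now the heights, and for these the terms must be fixed: what follows is electronic energy at ωB97M-V/def2-TZVP on geometries from B3LYP-D3(BJ)/def2-SVP in the gas phase, with each barrier counted from the separated molecules, wherever nothing else is named. Going from the substituted carbon at carbon path to the substituted carbon at oxygen path lowers the barrier in electronic energy above the separated molecules at ωB97M-V/def2-TZVP//B3LYP-D3(BJ)/def2-SVP in the gas phase by 2.2 kcal/mol, from 22.9 kcal/mol to 20.7 kcal/mol. On these computed barriers, the substituted carbon at oxygen path is favoured over the substituted carbon at carbon path, of the paths computed.

A gap between two barriers does not yet tell what separates the two transition states, so each candidate needs checking in turn. Has one path simply travelled further by its saddle point? The mean share of their change in bond order that the two forming bonds have made at the transition state of the substituted carbon at carbon path, 32%, and that at the transition state of the substituted carbon at oxygen path, 29%, are about the same. Where do the saddle points stand along their paths? The transition state is early in both paths. How evenly do the paired bonds share the change? The synchronicity at the transition state of the substituted carbon at oxygen path, 0.65, is smaller than that at the transition state of the substituted carbon at carbon path, 0.86. Which bond holds back on the path with the smaller figure? At the transition state of the substituted carbon at oxygen path, O1-C4 is less advanced than C5-C3.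

The products deserve the same scrutiny. In `C1=C(Cc2ccccn2)OSC1` the substituted carbon is bound to oxygen, and in `C1=C(Cc2ccccn2)CSO1` it is bound to the methylene carbon. How do the two reaction energies compare? The reaction energy in electronic energy between the separate, relaxed molecules of the two sides at ωB97M-V/def2-TZVP//B3LYP-D3(BJ)/def2-SVP in the gas phase on the substituted carbon at carbon path, -51.5 kcal/mol, is higher than that on the substituted carbon at oxygen path, -53.5 kcal/mol.

One check remains: how does the gap look at the level used for the geometries? The barrier in electronic energy above the separated molecules at B3LYP-D3(BJ)/def2-SVP in the gas phase on the substituted carbon at carbon path, 11.8 kcal/mol, is higher than that on the substituted carbon at oxygen path, 8.8 kcal/mol.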